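Which bonds change, between which named atoms, when methanol meets the imine of this step, and what barrier does the step have? In the imine `C[C:2](C)=[N:6]C1CCCC1`, C2 carries two methyl groups and a double bond to N6, and N6 carries a cyclopentyl group. In methanol, `[CH3:5][OH:4]`, C5 carries H5, two further hydrogens and a single bond to O4, and O4 carries H4. As drawn, the reaction is `[CH3:5][OH:4].C[C:2](C)=[N:6]C1CCCC1>>[CH2:5]=[O:4].C[CH:2](C)[NH:6]C1CCCC1`. As drawn, from left to right, this step is an uncatalysed transfer of two hydrogens from an alcohol to an imine. H5 is the hydrogen taken from carbon: it passes from C5 to C2, as H5-C5 breaks and H5-C2 forms. H4 is the hydrogen taken from oxygen: it passes from O4 to N6, as O4-H4 breaks and H4-N6 forms. C5-O4 rises to a double bond, and C5 with its two remaining hydrogens belongs to formaldehyde, `C=O`. C2-N6 drops to a single bond, and the second product is the amine `C[CH:2](C)[NH:6]C1CCCC1`, with a new hydrogen on each of C2 and N6. The structures are the gas-phase ones throughout, and a solvent model is laid on them in single-point calculations; as its zero a barrier has the separated molecules; the level is B3LYP-D3(BJ)/def2-SVP throughout, and the kind of energy is electronic. From the gas phase to a conductor-like polarizable continuum model of toluene this step's barrier goes from 16.8 kcal/mol to 17.5 kcal/mol; that makes a shift of +0.7 kcal/mol. Taking the 167 counted steps of the class together, the shift of the barrier has +0.8 kcal/mol as its median and +0.4 kcal/mol to +1.1 kcal/mol as the span of eight in ten; this step, itself counted, lies within that span. If a further step of this class is in question, the barrier in the gas phase plus 0.8 kcal/mol serves as the estimate of the one in the conductor-like model of toluene; the margin on that is 0.4 kcal/mol, the farthest that the span runs from its median; the margin speaks of the shift alone and leaves open whether the continuum model is right. This step's barrier by the rule is 16.8 kcal/mol plus 0.8 kcal/mol, which is 17.6 kcal/mol; the barrier computed in the conductor-like model of toluene is 17.5 kcal/mol, so that 0.1 kcal/mol lies between the two, inside the margin; with nothing added the gap would be 0.7 kcal/mol. On the same geometries the more reliable ωB97M-V/def2-TZVP gives this step a gas-phase barrier of 28.2 kcal/mol.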